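`CC/[N:9]=[C:5](\C)[O:7][C:8](=O)COC(C)=O`

One group is all that separates the two reactions in front of you: the acetoxymethyl member carries an acetoxymethyl group on C8, and the dimethoxymethyl member carries a dimethoxymethyl group there. Here is the acetoxymethyl member, with its reacting atoms labelled: `CC/[N:9]=[C:5](\C)[O:7][C:8](=O)COC(C)=O>>CC[N:9]([C:5](C)=[O:7])[C:8](=O)COC(C)=O`. And here is the dimethoxymethyl member: `CC/[N:9]=[C:5](\C)[O:7][C:8](=O)C(OC)OC>>CC[N:9]([C:5](C)=[O:7])[C:8](=O)C(OC)OC`. Read the drawing with me: N9-C8 forms, O7-C8 breaks, C5-O7 rises to a double bond and C5-N9 drops to a single bond.

Where does the varied group sit, then? Directly on C8, the atom shared by N9-C8 and O7-C8, the bond that is made and the bond that is broken. So you have some open questions. What happens to the barrier when this group is changed? What does each transition state look like? What charge sits on C8? And where does each step end?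

Take the barrier to begin with. Energies are given in electronic energy at ωB97M-V/def2-TZVP//B3LYP-D3(BJ)/def2-SVP in the gas phase and a barrier is counted from the reactant at its lowest located minimum, unless something else is named. In the calculation, from the acetoxymethyl member to the dimethoxymethyl member the barrier in electronic energy above the reactant at its lowest located minimum at ωB97M-V/def2-TZVP//B3LYP-D3(BJ)/def2-SVP in the gas phase goes down by 1.9 kcal/mol, from 18.3 kcal/mol to 16.4 kcal/mol.

Now turn to the transition states, and you need one convention for them: by bond order is meant the Wiberg bond order in the IAO basis, by charge the IAO charge, at B3LYP-D3(BJ)/def2-SVP. Where on the path does each one stand? The transition state is central in both members. Next, the two bonds at C8. How do the breaking bond and the forming bond stand against each other in the acetoxymethyl member? At the transition state of the acetoxymethyl member, O7-C8 and N9-C8 are about equally far along. Set the two members side by side and you find that the two members are about the same in the mean share of their change in bond order that the two forming and breaking bonds have made, the charge on N9, the charge on O7 and the synchronicity, all at the transition state.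

What about C8 itself, the atom that carries the group you changed? The charge on C8 at the transition state of the dimethoxymethyl member, 0.45 e, is more negative than that at the transition state of the acetoxymethyl member, 0.49 e.

Where does each step end? The reaction energy in electronic energy between the reactant and the product, each at its lowest located minimum at ωB97M-V/def2-TZVP//B3LYP-D3(BJ)/def2-SVP in the gas phase for the acetoxymethyl member, -18.0 kcal/mol, and that for the dimethoxymethyl member, -19.0 kcal/mol, are about the same.

Finally, put the barriers side by side once more, and judge for yourself: the barrier in electronic energy above the reactant at its lowest located minimum at B3LYP-D3(BJ)/def2-SVP in the gas phase for the acetoxymethyl member, 15.9 kcal/mol, is higher than that for the dimethoxymethyl member, 14.0 kcal/mol.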